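Let us put the step on the board: `c1(OC)[c:5]c(N(C(=O)C(=O)NC2CC(NC(C)(C)C2)(C)C)C[CH:9]=[CH2:3])ccc1Cl>>c1c(c([c:5]2[C@H:9]([CH2:3])CN(c2c1)C(=O)C(=O)NC1CC(C)(NC(C)(C1)C)C)OC)Cl`. We begin with the neighbours of the reacting atoms. C5 is the radical carbon of the benzene ring, and it stands between the carbon bearing the methoxy group and the carbon bearing the nitrogen. That nitrogen also carries the acyl group of the oxalamide and the allyl arm. In the arm, C9 is the inner alkene carbon, joined to the methylene group on nitrogen, and C3 is the terminal methylene end. Bond C9-C5 has to form, and C3-C9 becomes a single bond, leaving the radical on C3.

As drawn, the step is a five-membered ring closure by an aryl radical onto an allyl group.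

What would we forecast from the drawing alone? The forecaster reasoned that an aryl radical should be very reactive. It expected a strongly exothermic closure. The forecaster concluded that the transition state should be early, with a long forming bond and little distortion of the alkene. The forecaster expected the short tether to keep the alkene close. It expected the methoxy group beside C5 to change little. The forecaster inferred that the closure should be extremely fast.

Now the structures. In the reactant we see C3-C9 at 1.32 Å at the path's start. The transition state has C9-C5 of length 2.28 Å at the transition state and C3-C9 at 1.35 Å at the saddle. On the forming bond: the guess of 2.32 Å for C9-C5 is 0.04 Å longer than the calculated value.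

How high is the climb? OrbMol v2 (a neural network potential) yielded both energies and geometries. The measure is gas-phase electronic energy, from the starting minimum. The calculation finds a 2.4 kcal/mol barrier. The blind guess of 6.0 kcal/mol for the barrier lies 3.6 kcal/mol over the calculated value. A single starting conformer underlies the barrier.

What about the product? The optimised structure has a C9-C5 separation of 1.51 Å in the path's last minimum and C3-C9 at 1.48 Å at the product end of the path. For the step as a whole we have a reaction energy that comes to -35.5 kcal/mol from the first minimum to the last. The potential stands in for ωB97M-V in def2-TZVPD.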